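`c1ccc(C[S@:1]([S:3][CH3:5])=[O:4])cc1`

Look at the drawing as a synthetic chemist would. The sulfinyl sulfur S1 carries the oxygen O4, a benzyl group and a second sulfur, S3, and S3 carries a methyl group whose carbon is C5. With labels, the step is `c1ccc(C[S@:1]([S:3][CH3:5])=[O:4])cc1>>[CH2:5]=[S:3].c1ccc(C[S:1][OH:4])cc1`. As drawn, from left to right, this step is a syn elimination of a thiosulfinate over five centres, giving a thiocarbonyl compound and a sulfenic acid. One bond forms and two break: H5-O4 forms, while H5-C5 and S3-S1 break. C5-S3 rises to a double bond, and S1-O4 drops to a single bond. The benzyl group stays on S1 on both sides. At the transition state, H5, C5, S3, S1 and O4 make up a ring of five atoms.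

From these structures, the forecaster reasoned that a sulfur-sulfur bond would break more easily than a carbon-sulfur bond and that this should lower the barrier. It expected the unactivated methyl carbon to keep the barrier from being very low. The forecaster reasoned that the weak pi bond in C5-S3 and the new H5-O4 would repay too little for the loss of H5-C5 and S3-S1. It concluded that the step would be uphill even with two fragments formed.

Now for the climb itself, which can be quoted in several ways. Energies are given in electronic energy at ωB97M-V/def2-TZVP//B3LYP-D3(BJ)/def2-SVP in the gas phase and a barrier is counted from the reactant at its lowest located minimum, unless something else is named. On that footing the calculation arrives at a barrier that comes to 29.8 kcal/mol in electronic energy above the reactant at its lowest located minimum at ωB97M-V/def2-TZVP//B3LYP-D3(BJ)/def2-SVP in the gas phase. The blind forecast of 28.0 kcal/mol for the barrier in electronic energy above the reactant at its lowest located minimum at ωB97M-V/def2-TZVP//B3LYP-D3(BJ)/def2-SVP in the gas phase turned out 1.8 kcal/mol too low, which counts as a hit.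

Next come the corrections, one kind of energy at a time. Zero-point energy is the vibrational energy that a molecule keeps even at absolute zero. Counting it gives a barrier that comes to 26.4 kcal/mol in electronic energy with zero-point energy above the reactant at its lowest located minimum at ωB97M-V/def2-TZVP//B3LYP-D3(BJ)/def2-SVP in the gas phase. Enthalpy comes next, with a barrier that comes to 26.1 kcal/mol in enthalpy above the reactant at its lowest located minimum at ωB97M-V/def2-TZVP//B3LYP-D3(BJ)/def2-SVP in the gas phase. The move to free energy brings a barrier that comes to 26.6 kcal/mol in free energy (harmonic, 1 atm) above the reactant at its lowest located minimum at ωB97M-V/def2-TZVP//B3LYP-D3(BJ)/def2-SVP in the gas phase. Going from electronic energy to free energy (harmonic, 1 atm) at B3LYP-D3(BJ)/def2-SVP in the gas phase lowers the barrier, counted from the reactant at its lowest located minimum, by 3.2 kcal/mol. The treatment of the low modes yields a barrier that comes to 26.7 kcal/mol in free energy (low modes after Grimme, 1 atm) above the reactant at its lowest located minimum at ωB97M-V/def2-TZVP//B3LYP-D3(BJ)/def2-SVP in the gas phase. A change of standard state yields a barrier that comes to 26.6 kcal/mol in free energy (harmonic, 1 M) above the reactant at its lowest located minimum at ωB97M-V/def2-TZVP//B3LYP-D3(BJ)/def2-SVP in the gas phase. Both changes at once yield a barrier that comes to 26.7 kcal/mol in free energy (low modes after Grimme, 1 M) above the reactant at its lowest located minimum at ωB97M-V/def2-TZVP//B3LYP-D3(BJ)/def2-SVP in the gas phase.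

Now keep the structures and change the method. On the geometries optimised at B3LYP-D3(BJ)/def2-SVP, the saddle point's and those of the minima on both sides, the barrier in electronic energy above the reactant at its lowest located minimum in the gas phase comes to 18.9 kcal/mol at B3LYP-D3(BJ)/def2-SVP, 23.6 kcal/mol at B3LYP/6-31G(d), 27.5 kcal/mol at PBE0-D3(BJ)/def2-TZVP and 29.8 kcal/mol at ωB97M-V/def2-TZVP. Two of those gaps are worth stating outright. With B3LYP-D3(BJ)/def2-SVP as the reference, B3LYP/6-31G(d)//B3LYP-D3(BJ)/def2-SVP gives a barrier, counted from the reactant at its lowest located minimum, that is 4.7 kcal/mol higher, in electronic energy in the gas phase. With B3LYP-D3(BJ)/def2-SVP as the reference, PBE0-D3(BJ)/def2-TZVP//B3LYP-D3(BJ)/def2-SVP gives a barrier, counted from the reactant at its lowest located minimum, that is 8.6 kcal/mol higher, in electronic energy in the gas phase.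

And where does the step lead? The path shows a reaction energy of 14.1 kcal/mol in electronic energy between the minima at the two ends of the path at B3LYP-D3(BJ)/def2-SVP in the gas phase. The calculation reports a reaction energy of 23.0 kcal/mol in electronic energy between the minima at the two ends of the path at ωB97M-V/def2-TZVP//B3LYP-D3(BJ)/def2-SVP in the gas phase. The two sides show a reaction energy of 27.3 kcal/mol in electronic energy between the separate, relaxed molecules of the two sides at ωB97M-V/def2-TZVP//B3LYP-D3(BJ)/def2-SVP in the gas phase. The blind forecast of 17.0 kcal/mol for the reaction energy in electronic energy between the separate, relaxed molecules of the two sides at ωB97M-V/def2-TZVP//B3LYP-D3(BJ)/def2-SVP in the gas phase turned out 10.3 kcal/mol too low.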